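`CCCc1cccc[c:5]1[O:7][C:3](C)=[S:4]`

Start with what sits around the reacting atoms. The ring carbon C5 carries O7, and the ring carbon next to it carries a propyl group. O7 is joined to C3, and C3 also carries a methyl group and a double bond to S4. The step as drawn is `CCCc1cccc[c:5]1[O:7][C:3](C)=[S:4]>>CCCc1cccc[c:5]1[S:4][C:3](C)=[O:7]`.

As drawn, from left to right, this step is a 1,3 shift of an aryl group from oxygen to sulfur in O-aryl thiono compounds.

Reading the two sides, C5-S4 forms and C5-O7 breaks. O7-C3 rises to a double bond, and C3-S4 drops to a single bond. For anyone planning this at the bench, the open questions are plain ones. What does the structure look like at the top of the path? How high is the climb, and where does the step end?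

The reactant end gives the starting point, with a C5-O7 distance of 1.40 Å at the reactant end of the path. The top of the path has lengths of 2.33 Å for C5-S4 and 1.91 Å for C5-O7 at the transition state, and it carries a single imaginary frequency of 549i cm-1. The new bond ends up with a C5-S4 distance of 1.79 Å at the product end of the path.

By bond order is meant the Wiberg bond order in the IAO basis, by charge the IAO charge, at B3LYP-D3(BJ)/def2-SVP. How far has each bond come at the top? C5-S4 has covered 51% of the way to its product bond order at the transition state, and C5-O7 has covered 57% of the way to its product bond order. The two bonds at C3 stand with O7-C3 with a bond order of 1.49 and C3-S4 with a bond order of 1.38. This is a central transition state, and the path has a single stage.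

What happens to the charge on the two atoms that trade places on C5? The reactant carries O7 with a charge of -0.28 e at the reactant end of the path and S4 with a charge of -0.15 e. The saddle point carries O7 with a charge of -0.37 e at the transition state and S4 with a charge of -0.06 e.

Now the cost of the step. Energies are given in electronic energy at ωB97M-V/def2-TZVP//B3LYP-D3(BJ)/def2-SVP in the gas phase and a barrier is counted from the reactant at its lowest located minimum, unless something else is named. The climb comes out as a barrier of 44.4 kcal/mol in electronic energy above the reactant at its lowest located minimum at ωB97M-V/def2-TZVP//B3LYP-D3(BJ)/def2-SVP in the gas phase. Does the choice of solvent change that figure? The barrier, counted from the reactant at its lowest located minimum, moves by 0.1 kcal/mol on the way from the gas phase into the SMD (solvation model based on density) continuum model of acetonitrile, at B3LYP-D3(BJ)/def2-SVP, in electronic energy: the two values count as about the same. The step ends with a -11.1 kcal/mol reaction energy in electronic energy between the reactant and the product, each at its lowest located minimum at ωB97M-V/def2-TZVP//B3LYP-D3(BJ)/def2-SVP in the gas phase.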